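Bonds to make and break, by label, in `C=CC[N:5]=[N+:3]=[N-:9].C/[CH:1]=[CH:7]\[N+](=O)[O-]>>C=CC[N:5]1[N:3]=[N:9][C@@H:1](C)[C@H:7]1[N+](=O)[O-]`: N5-C7 and N9-C1 form, while N5-N3 drops to a single bond and C7-C1 drops to a single bond. The step drawn here, read from left to right, is a 1,3-dipolar cycloaddition of an azide to an alkene.

Notes on the left side first, which has two molecules. `C=CC[N:5]=[N+:3]=[N-:9]` is allyl azide: a chain of three nitrogens, N5, N3 and N9, attached to the allyl group through N5, and drawn with a formal plus on the middle atom N3 and a formal minus on the terminal atom N9. `C/[CH:1]=[CH:7]\[N+](=O)[O-]` is a nitropropene: its two alkene carbons are C1, which bears a methyl group, and C7, which bears the nitro group, and these two groups are drawn cis across the double bond. The right side is one molecule, `C=CC[N:5]1[N:3]=[N:9][C@@H:1](C)[C@H:7]1[N+](=O)[O-]`, a triazoline with a five-membered ring of N5, N3, N9, C1 and C7. Note the pairing of the ends: the allyl-bearing nitrogen N5 bonds to the nitro-bearing carbon C7, and the terminal nitrogen N9 bonds to the methyl-bearing carbon C1. The ring atoms carry no formal charge as drawn. C1 and C7 are both drawn as stereocentres in the product.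

Both reaction energies are taken between the separate, relaxed molecules of the two sides, the reactant side's energy being taken off the product side's; the level is B3LYP-D3(BJ)/def2-SVP in the gas phase, for geometries and harmonic frequencies too; the class is one in which two molecules become one; 298.15 K, every species an ideal gas at 1 atm. This step has an electronic reaction energy of -32.4 kcal/mol; in free energy it stands at -14.2 kcal/mol: a correction of +18.2 kcal/mol. By itself the entropy term is +15.5 kcal/mol: of two molecules' translation and rotation only one molecule's is left in the product; the remaining +2.7 kcal/mol of the correction comes from zero-point energy and thermal enthalpy. For the 22,021 computed steps of whatever class in which two molecules become one, the largest with 28 non-hydrogen atoms, the median correction is +18.1 kcal/mol, four in five from +16.1 kcal/mol to +19.7 kcal/mol; without a class to go by, the estimate is the electronic reaction energy plus 18.1 kcal/mol, give or take 2.0 kcal/mol. That count is mostly of cycloadditions, though, and a whole class of any kind can lie outside its margin, often at about 15 kcal/mol. Narrowed to this class (636 counted steps) the median correction is +17.5 kcal/mol and four in five fall between +16.6 kcal/mol and +18.5 kcal/mol; the step told here stands inside that range. For a further step of the class: add 17.5 kcal/mol to its electronic reaction energy to obtain the one in free energy; margin 1.0 kcal/mol (how far that range reaches from its median); neither margin says how accurate a reaction energy is at this level: each measures the spread of the correction. This step by the coarser rule: -14.3 kcal/mol, against -14.2 kcal/mol from the calculation, a gap of 0.1 kcal/mol, inside that rule's margin of 2.0 kcal/mol. Worked with the class's median, -32.4 kcal/mol plus 17.5 kcal/mol comes to -14.9 kcal/mol, 0.7 kcal/mol from the computed -14.2 kcal/mol, inside the class's margin of 1.0 kcal/mol; on this step the rule by the count of molecules is the closer of the two.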